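`[RhH2+:7]<-1<-2(<-[OH:2]C)(<-[CH:5](=[CH2:3]1)[C@@H]([OH:6])[C@@H]1OCC(=C1C(=O)O)/C=C/CCC)<-[P:4](C)(C)c1ccccc1[P:1]2(C)C`

Start with the organic partner: a vinyl group at the end of the chain, C5-C3, held side-on by Rh7. C5 leads to a carbon bearing the hydroxyl group with O6, and that carbon sits on a five-membered ring that holds an oxygen. The ring's alkene carbons carry a carboxylic acid and a pentenyl chain. Here is the step you will follow: `[RhH2+:7]<-1<-2(<-[OH:2]C)(<-[CH:5](=[CH2:3]1)[C@@H]([OH:6])[C@@H]1OCC(=C1C(=O)O)/C=C/CCC)<-[P:4](C)(C)c1ccccc1[P:1]2(C)C>>[RhH+:7]<-1(<-[OH:2]C)([C@@H:5]([C@H]([C@H]2C(C(=O)O)=C(CO2)/C=C/CCC)[OH:6])[CH3:3])<-[P:4](c2c([P:1]1(C)C)cccc2)(C)C`.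

The step is a hydride shift from a cationic rhodium dihydride to the end carbon of a bound alkene. What else sits on the metal? In the starting complex Rh7 holds bis(dimethylphosphino)benzene and methanol. P1 and P4 stand on neighbouring benzene carbons and form a five-membered ring with Rh7. The other hydride stays on Rh7, and the atoms to watch are H7, C3 and C5. In the drawn end, C5 sits on Rh7 as an alkyl carbon and C3 is a methyl group. The neural network potential OrbMol v2 produced energies and coordinates. The whole holds one positive charge in all, with no counterion. One arrangement of the ligands was computed.

The drawing leaves you some questions. How does the alkene face H7 at the outset? At the start the alkene is already lined up with the bond from Rh7 to H7. Does H7 break away from the metal entirely once it reaches C3? At the end H7 and C3 are held by Rh7 in an agostic contact, which the drawing leaves out. Does the methanol reach the organic partner? The contact H2···O6 stays at 1.7 Å throughout.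

Now follow the atoms through the step. C3-H7 forms while Rh7-H7 and Rh7-C3 turn into an agostic contact. Rh7-H7 runs from 1.58 Å before the step to 1.64 Å at the saddle and to 1.89 Å after the step. Rh7-C3 reads 2.24 Å in the transition structure, against 2.26 Å before the step and 2.34 Å after the step. What happens to the alkene itself? C5-C3 runs from 1.37 Å through 1.42 Å at the saddle point to 1.50 Å. How does H7 swing between metal and carbon? The angle Rh7-H7-C3 passes from 69° through about 90° at the saddle to 97°. What of the new bond? After the step C3-H7 is 1.18 Å. The saddle-point length of C3-H7 is left out, as the method fixes it less well. And the rest of the metal's grip? Rh7-C5 passes from 2.14 Å at the saddle point to 2.06 Å after the step. Rh7-P1 stands at 2.30 Å at the transition state, against 2.35 Å before the step and 2.21 Å after the step, and at the saddle point Rh7-P4 reads 2.30 Å; it is 2.25 Å before the step and 2.35 Å after the step.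

Last come the energies. OrbMol v2 was fitted to ωB97M-V/def2-TZVPD; a small network trained at that level on like steps corrected its electronic energies. Zero-point energy is not part of the electronic energies, and a hydrogen moves in this step. Counting starts at the first minimum, in gas-phase electronic energy. From there the step takes a climb of 5.3 kcal/mol to the saddle point. One starting conformer lies behind the barrier. The end lies at 0.1 kcal/mol against the start, which counts as level.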